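I start where the forecaster started, with the formal charges. The forecaster thought first of a separated pair of charges sitting on two bonded nitrogens. I look at the same drawing: `C[N-:6][N+:7](=[CH2:4])/[CH:8]=N/N`. N7 is drawn with the positive charge. It has a double bond to the methylene carbon C4 and a single bond to C8. N6 is drawn with the negative charge and bears a methyl group. C8 belongs to a hydrazone unit that ends in an amino group.

Now the product: `C[N:6](/[CH:8]=N/N)[N:7]=[CH2:4]`. C8 has moved over. N6-C8 forms. C8-N7 breaks. N6 and N7 stay bonded throughout. The formal charges are gone in the product drawing.

What did the forecaster make of this? The forecaster reasoned that wiping out the charge separation should make the step strongly downhill. It reasoned that the migrating carbon is trigonal and could bridge the two nitrogens with one lobe. The forecaster argued that the far end of the hydrazone unit would push electron density toward C8 and would ease the loosening of C8-N7. It thought that the anionic nitrogen would attack readily, since the cationic centre is its direct neighbour. The forecaster judged the journey to be short in space, since the two nitrogens are already bonded. It expected a price for the tight cyclic arrangement at the top of the path. The forecaster concluded that a high-lying reactant and a strong release of energy should keep the barrier in check. From the same release of energy it inferred that the transition state would look like the reactant. The breaking bond was expected to be only somewhat stretched, and the forming bond was expected to be still long.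

That is the forecast. I move on to the calculation, and I take geometry before energy.

I begin with the forming bond. The optimised saddle point has N6-C8 at 1.71 Å at the transition state. For this distance, the forecast of 1.95 Å for N6-C8 is 0.24 Å longer than the calculated value. For reference, the bond ends as N6-C8 at 1.40 Å at the product end of the path.

Next the breaking bond. It starts as C8-N7 at 1.44 Å at the reactant end of the path. At the top of the path I find C8-N7 at 1.58 Å at the transition state. The forecast of 1.80 Å for C8-N7 is 0.22 Å longer than the calculated value.

Is this really the saddle for the shift? The structure has a single imaginary frequency of 579i cm-1. Within that mode, of the stretching of the two forming and breaking bonds in the imaginary mode, N6-C8 makes up 60%.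

Now I want to know how far each bond has come. One convention is needed for that: charges are IAO charges and bond orders are Wiberg bond orders in the IAO basis, at B3LYP-D3(BJ)/def2-SVP. The analysis yields a bond order of 0.54 for N6-C8 at the transition state and a bond order of 0.66 for C8-N7. In terms of progress, N6-C8 stands at 49% of its change in bond order. For its partner, C8-N7 stands at 34% of its change in bond order. Averaging is done for me: on average the two forming and breaking bonds stand at 41% of their change in bond order. Where on the path does that put the saddle? My answer comes whole: the blind forecast that the transition state would be early does not hold: this is a central transition state.

I check the charges on the two nitrogens as well. N6 goes from a charge of -0.36 e on N6 at the reactant end of the path to a charge of -0.19 e on N6 at the transition state. N7 goes from a charge of 0.15 e on N7 at the reactant end of the path to a charge of 0.01 e on N7 at the transition state.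

Only the energies remain. I fix the convention once: unless something else is named, an energy here is an electronic energy at ωB97M-V/def2-TZVP on geometries from B3LYP-D3(BJ)/def2-SVP in the gas phase, and a barrier is counted from the minimum at the reactant end of the path. Across the whole step the calculation finds a reaction energy of -19.8 kcal/mol in electronic energy between the minima at the two ends of the path at ωB97M-V/def2-TZVP//B3LYP-D3(BJ)/def2-SVP in the gas phase. How high is the climb to the saddle? It comes out as a barrier in electronic energy above the minimum at the reactant end of the path at ωB97M-V/def2-TZVP//B3LYP-D3(BJ)/def2-SVP in the gas phase that comes to 52.2 kcal/mol. On that height, the blind forecast of 21.0 kcal/mol for the barrier in electronic energy above the minimum at the reactant end of the path at ωB97M-V/def2-TZVP//B3LYP-D3(BJ)/def2-SVP in the gas phase lies 31.2 kcal/mol under the calculated value.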